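`CCO[C@]1(C)C[C@@H:5]2[C:6](=O)[O:3][C@H:2]1[CH:8]=[CH:4]2>>O=[C:6]=[O:3].CCO[C@]1(C)C[CH:5]=[CH:4][CH:8]=[CH:2]1`

`C[C@@]1(c2ccccc2)C[C@@H:5]2[C:6](=O)[O:3][C@H:2]1[CH:8]=[CH:4]2>>O=[C:6]=[O:3].C[C@@]1(c2ccccc2)C[CH:5]=[CH:4][CH:8]=[CH:2]1`

Each of the two reactions drawn here, read from left to right, is a retro-Diels-Alder loss of carbon dioxide from the bicyclic adduct of a 2-pyrone and an alkene.

Same in both: the bridged core, the reacting atoms and their labels. Each adduct is a bicycle in which all three rings have six atoms. The bridgeheads are C5 and C2, and three two-atom bridges run between them. One is the lactone bridge through C6 and O3, with C6 carrying the carbonyl oxygen. One is the alkene bridge through C4 and C8, with C4 on the C5 side. The third is saturated: a methylene on the C5 side and a quaternary carbon on the C2 side.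

Both reactions break two bonds, C5-C6 and C2-O3, and no bond forms between atoms that were apart. C4-C8 drops to a single bond. C5-C4 and C8-C2 each rise to a double bond, and O3-C6 rises to a double bond as well.

The one change is on the quaternary carbon, which also carries a methyl group in both. The ethoxy member has an ethoxy group there, attached through its oxygen; the phenyl member has a phenyl ring, attached through a ring carbon. That carbon is bonded directly to C2, so the changed group stands next to a reacting atom, and the four bonds of its own carbon stay as drawn.

Products: carbon dioxide from C6, O3 and the carbonyl oxygen, plus a cyclohexadiene that keeps the methyl and the changed group on its quaternary carbon.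

The numbers compared are electronic energies at B3LYP-D3(BJ)/def2-SVP; two barriers that lie 1.0 kcal/mol or less apart count as too close to call; for either member a barrier is the height above the reactant at its lowest located minimum; the energies in both media rest on the geometries optimised in the gas phase.

In the gas phase one finds a barrier of 33.5 kcal/mol for the ethoxy member and of 32.7 kcal/mol for the phenyl member; with 0.8 kcal/mol between the two, the barriers are too close to call.

The ethoxy member comes to a barrier of 31.9 kcal/mol in a conductor-like polarizable continuum model of acetonitrile, the phenyl member to one of 30.7 kcal/mol; the gap is 1.2 kcal/mol, and the lower barrier is the phenyl member's.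

The barriers move by -1.6 kcal/mol for the ethoxy member and by -2.0 kcal/mol for the phenyl member between the gas phase and the conductor-like model of acetonitrile; taken as the phenyl member's barrier less the ethoxy member's, the gap is -0.8 kcal/mol in the gas phase and -1.2 kcal/mol in the conductor-like model of acetonitrile, a move of 0.4 kcal/mol.

For the 115 pairs counted in this class, which 117 reactions make up, barriers move by 2.1 kcal/mol in the median, gaps by 0.3 kcal/mol, each taken without its sign; in eight of ten pairs the gap moves by 0.5 kcal/mol at most; of the 26 pairs whose gap is called in the gas phase, the order in the conductor-like model of acetonitrile is the same in 23, the reverse in none and too close to call in 3; this pair is one of those counted.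

As for a further pair of this class, carry the gap over from the gas phase to the conductor-like model of acetonitrile unchanged and allow 0.5 kcal/mol, which covers eight cases of ten; against a gap's 0.3 kcal/mol, a barrier's own median move is 2.1 kcal/mol: twice as much or more; these numbers are on the change of medium alone, not on how true the continuum model is.

With 0.4 kcal/mol, the move of this pair's gap lies within the allowance of 0.5 kcal/mol; too close to call in the gas phase, the pair's order is called in the conductor-like model of acetonitrile: the phenyl member has the lower barrier.

How often such an estimate holds was counted on some computed cases of the class; for further cases it may hold less often.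

On the same geometries the more reliable ωB97M-V/def2-TZVP gives gas-phase barriers of 40.6 kcal/mol for the ethoxy member and 39.7 kcal/mol for the phenyl member.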